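How do I think my way through `N#CC[CH2:9][C:2]Cl>>N#CC/[CH:9]=[CH:2]\Cl`?

Start with what sits around the reacting atoms. C2 carries the chlorine and is joined to C9, and it bears nothing else. C9 carries H9, a second hydrogen and a methylene group, and that methylene carries the cyano group. The step drawn here, read from left to right, is a 1,2-shift of hydrogen in a singlet carbene. So H9 has to travel from C9 to its neighbour C2: H9-C2 forms, H9-C9 breaks, and the drawn product shows C9-C2 as a double bond. The chlorine stays on C2 in both drawings.

Now the open questions. How long are the two bonds to H9 at the transition state? How far has each one changed there? How high is the climb, and where does the step end?

Take the lengths to begin with. The path opens with an H9-C9 distance of 1.11 Å at the reactant end of the path and closes with an H9-C2 distance of 1.09 Å at the product end of the path. Between those ends, the optimised saddle point has H9-C2 at 1.35 Å and H9-C9 at 1.29 Å at the transition state. How is the motion across that point shared between the two bonds? The calculation finds a single imaginary frequency of 1149i cm-1, and of the stretching of the two forming and breaking bonds in the imaginary mode, H9-C2 makes up 56%.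

To say how far each bond has changed, we need bond orders, and charges are IAO charges and bond orders are Wiberg bond orders in the IAO basis, at B3LYP-D3(BJ)/def2-SVP. The saddle point has H9-C2 with a bond order of 0.42 at the transition state and H9-C9 with a bond order of 0.48. Measured against the two ends of the path, H9-C2 stands at 43% of its change in bond order, and H9-C9 stands at 46% of its change in bond order. Between the two carbons sits C9-C2 with a bond order of 1.47. Where, then, does the structure lie between reactant and product? The two forming and breaking bonds have made 44% of their change in bond order on average, and this is a central transition state. Along the path the bonds change in one stage.

What happens to the charge on the carbons as H9 crosses over? At C2 the calculation pairs -0.14 e on C2 at the reactant end of the path with -0.25 e on C2 at the transition state. At C9 the pair is -0.26 e on C9 at the reactant end of the path and -0.13 e on C9 at the transition state.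

Now for the energies. Energies are given in electronic energy with zero-point energy at ωB97M-V/def2-TZVP//B3LYP-D3(BJ)/def2-SVP in the gas phase, unless something else is named, and a barrier is counted from the reactant at its lowest located minimum. The climb to this transition state comes out as a barrier of 8.4 kcal/mol in electronic energy with zero-point energy above the reactant at its lowest located minimum at ωB97M-V/def2-TZVP//B3LYP-D3(BJ)/def2-SVP in the gas phase. The step ends with a reaction energy of -56.5 kcal/mol in electronic energy with zero-point energy between the separate, relaxed molecules of the two sides at ωB97M-V/def2-TZVP//B3LYP-D3(BJ)/def2-SVP in the gas phase.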